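`CCO[C:3](/[CH:8]=[N:7]/C)=[CH:4]/[O:9][SiH:2](C)C`

A dimethylsilyl group, with one hydrogen still on its silicon, sits on O9, and a methyl group sits on N7. O9 is attached to C4, which carries one hydrogen, and N7 is double-bonded to C8, which also carries one hydrogen; C3, bearing an ethoxy group, links C4 and C8. Drawn out, the step is `CCO[C:3](/[CH:8]=[N:7]/C)=[CH:4]/[O:9][SiH:2](C)C>>CCO/[C:3](=[CH:8]/[N:7](C)[SiH:2](C)C)[CH:4]=[O:9]`. As drawn, from left to right, this step is a 1,5-shift of a silyl group from oxygen to nitrogen. The reactant is an imine at one end, with its double bond between N7 and C8, and a silyl ether of an enol at the other, with its double bond between C3 and C4. The product is an aldehyde at C4, and its other end is an enamine carrying silicon on nitrogen. On the product side N7-Si2 is the new bond, and O9-Si2 is lost. C4-O9 rises to a double bond, and C8-C3 rises to a double bond. N7-C8 drops to a single bond, and C3-C4 drops to a single bond. N7 now has three single bonds, to C8, to its methyl group and to Si2, and O9 is bound to C4 alone. C3 keeps its ethoxy oxygen as the third partner beside C4 and C8. Reaction energies are differences between the reactant and the product, each at its lowest located minimum; the energies are electronic, in the gas phase; both levels are run on one set of geometries, from B3LYP-D3(BJ)/def2-SVP. For this step the calculation gives a reaction energy of -0.7 kcal/mol at B3LYP-D3(BJ)/def2-SVP and of 2.7 kcal/mol at B3LYP-D3(BJ)/def2-TZVP: the reaction energy shifts by +3.4 kcal/mol; so the reaction energy changes sign with the level. In this class, with 38 steps counted, the shift has its median at +1.5 kcal/mol; +1.1 kcal/mol to +2.2 kcal/mol holds eight of ten; among those counted, this step lies over that span. For a further step of this class, the reaction energy at B3LYP-D3(BJ)/def2-TZVP is estimated as the one at B3LYP-D3(BJ)/def2-SVP plus 1.5 kcal/mol, allowing 0.7 kcal/mol, as far as that span reaches from the median; such a margin covers the move from one level to the other and says nothing of the error left at the second. This step by the rule: -0.7 kcal/mol plus 1.5 kcal/mol comes to 0.8 kcal/mol; the value computed at B3LYP-D3(BJ)/def2-TZVP is 2.7 kcal/mol; the difference, 1.9 kcal/mol, is outside the margin; without the median shift the two values lie 3.4 kcal/mol apart.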